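Before any number is quoted, what do the structures themselves say? In `C/[CH:6]=[CH:1]/[CH2:9][O:3]/[CH:2]=[CH:4]\CO` the oxygen O3 links the methylene carbon C9 to the vinylic carbon C2. C6 carries a methyl group, and C4 carries a hydroxymethyl group. The product is `C[C@@H:6]([CH:1]=[CH2:9])[C@@H:4](CO)[CH:2]=[O:3]`. C4-C6 forms and O3-C9 breaks. C2-O3 rises to a double bond, as does C9-C1, while C4-C2 drops to a single bond and C1-C6 drops to a single bond. The reacting atoms form a ring of six atoms at the transition state, and its shape is a boat.

How high is the barrier, and which of several correct figures is meant by that word? A convention has to be fixed before anything is quoted: the level is ωB97M-V/def2-TZVP//B3LYP-D3(BJ)/def2-SVP in the gas phase and the energies are given in electronic energy, unless something else is named; a barrier is counted from the reactant at its lowest located minimum. Under that convention the calculation finds a barrier in electronic energy above the reactant at its lowest located minimum at ωB97M-V/def2-TZVP//B3LYP-D3(BJ)/def2-SVP in the gas phase that comes to 33.9 kcal/mol.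

What does the vibrational ground level do to it? With that correction included, the saddle point has a barrier in electronic energy with zero-point energy above the reactant at its lowest located minimum at ωB97M-V/def2-TZVP//B3LYP-D3(BJ)/def2-SVP in the gas phase that comes to 32.3 kcal/mol. Thermal terms come next, and they lead to a barrier in enthalpy above the reactant at its lowest located minimum at ωB97M-V/def2-TZVP//B3LYP-D3(BJ)/def2-SVP in the gas phase that comes to 32.0 kcal/mol. The free energy of activation is the difference in free energy between the transition state and the reactant, the quantity that enters the rate constant in transition state theory. For this step it appears as a barrier in free energy (harmonic, 1 atm) above the reactant at its lowest located minimum at ωB97M-V/def2-TZVP//B3LYP-D3(BJ)/def2-SVP in the gas phase that comes to 33.2 kcal/mol.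

Does the figure depend on the level chosen for the energy? On fixed geometries, with the saddle point and the minima on both sides kept as optimised at B3LYP-D3(BJ)/def2-SVP, the barrier in electronic energy above the reactant at its lowest located minimum in the gas phase comes to 27.3 kcal/mol at B3LYP-D3(BJ)/def2-SVP, 25.5 kcal/mol at B3LYP-D3(BJ)/def2-TZVP, 35.3 kcal/mol at ωB97X-D/def2-SVP, 33.7 kcal/mol at ωB97X-D/def2-TZVP and 33.9 kcal/mol at ωB97M-V/def2-TZVP. Against the geometry's own level, going from B3LYP-D3(BJ)/def2-SVP to B3LYP-D3(BJ)/def2-TZVP//B3LYP-D3(BJ)/def2-SVP, in electronic energy in the gas phase, lowers the barrier, counted from the reactant at its lowest located minimum, by 1.7 kcal/mol. With another functional, going from B3LYP-D3(BJ)/def2-SVP to ωB97X-D/def2-SVP//B3LYP-D3(BJ)/def2-SVP, in electronic energy in the gas phase, raises the barrier, counted from the reactant at its lowest located minimum, by 8.0 kcal/mol.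

Does a surrounding medium matter? For the acetonitrile model, going from the gas phase to the SMD (solvation model based on density) continuum model of acetonitrile at B3LYP-D3(BJ)/def2-SVP, in electronic energy, moves the barrier, counted from the reactant at its lowest located minimum, by 0.1 kcal/mol, which counts as about the same. For the toluene model, going from the gas phase to the SMD (solvation model based on density) continuum model of toluene at B3LYP-D3(BJ)/def2-SVP, in electronic energy, moves the barrier, counted from the reactant at its lowest located minimum, by 0.0 kcal/mol, which counts as about the same.

What remains is the handling of the softest vibrations and the standard state, and with both settled the step has a barrier in free energy (low modes after Grimme, 1 M) above the reactant at its lowest located minimum at ωB97M-V/def2-TZVP//B3LYP-D3(BJ)/def2-SVP in the gas phase that comes to 32.9 kcal/mol.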